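The reaction `[CH:6](=[CH2:3])COc1c(c(OC)cc([c:2]1)[C@]1(C)C(C)(CCC1)C)C>>C[C@@]1(c2cc(c(C)c3OC[CH:6][CH2:3][c:2]23)OC)C(CCC1)(C)C` places the radical centre on the ring carbon C2. One neighbour of C2 carries the trimethylcyclopentyl group, and the other carries the ether oxygen of the allyl group. In that allyl group, C3 is the terminal carbon with two hydrogens, while C6 bears one hydrogen and the methylene group attached to the oxygen. Elsewhere on the ring stand a methoxy group and a methyl group. In kind, the step is a closure of a six-membered ring by an aryl radical onto an allyl group. Between the drawn structures, C3-C2 forms and C3-C6 becomes single, and the unpaired electron stands on C6 in the product. Two questions arise from this drawing. How long is the new contact at the transition state, and how much has the alkene bond stretched there? The two bonds show a C3-C2 separation of 2.28 Å in the transition structure and a C3-C6 distance of 1.35 Å at the transition state. For the alkene bond, the comparison value is a C3-C6 distance of 1.32 Å in the path's first minimum. In the closed ring, the same two bonds show a C3-C2 separation of 1.52 Å at the product end of the path and a C3-C6 distance of 1.49 Å at the product end of the path. What remains open is the height of the barrier and the place of the product on the energy scale. The neural network potential OrbMol v2 gave both geometries and energies. For these energies, the measure is gas-phase free energy (298 K, 1 atm, low modes treated after Grimme), from the reactant-side minimum. The closure has a barrier of 11.6 kcal/mol. The step as a whole comes out with a -25.4 kcal/mol reaction energy, between the two end minima. The path was traced from a single initial conformer. The potential stands in for ωB97M-V with def2-TZVPD.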